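The tert-butyl member: `CC(C)(C)[C:8]1=[CH:6][CH2:9][O:1][C:3](=O)[CH2:7]1>>CC(C)(C)[C:8]([CH:6]=[CH2:9])=[CH2:7].O=[C:3]=[O:1]`. The hydrogen member: `O=[C:3]1[CH2:7][CH:8]=[CH:6][CH2:9][O:1]1>>O=[C:3]=[O:1].[CH2:7]=[CH:8][CH:6]=[CH2:9]`. The pair shown is made of two reactions of a single class: from left to right as drawn, a retro-hetero-Diels-Alder loss of carbon dioxide from a 3,6-dihydro-2-pyranone to a diene each time.

In the tert-butyl member and the hydrogen member alike, the left-hand side is one molecule, a six-membered ring of five carbon atoms and one oxygen atom, and the right-hand side is two molecules. In the ring, O1 is bonded to C3, which also bears a carbonyl oxygen, and C7 and C9 flank this pair. On the right-hand side, C3 and O1 stand in carbon dioxide, while C7, C8, C6 and C9 are the four-carbon chain of the diene. Two bonds are broken, C7-C3 and C9-O1. The right-hand side has double bonds at C7-C8, C6-C9 and O1-C3, all three single on the left-hand side, apart from the carbonyl bond that C3 already has. C8-C6, the double bond of the ring, is single on the right-hand side. The one changed group stands on C8, itself an atom whose bonds change: a tert-butyl group in the tert-butyl member, a hydrogen atom in the hydrogen member. On the left-hand side, C8 is next to C7, an end of the broken C7-C3 bond. On the right-hand side, C8 is an inner carbon of the diene, bonded to C7 and C6.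

For both members the reaction energy is taken between the separate, relaxed molecules of the two sides, right-hand side less left-hand side; reaction energies are ranked with their signs, the more negative being the lower, and not ranked at 1.0 kcal/mol or less apart; the reaction energies compared are electronic ones, for the gas phase; structures are not part of the comparison: reactants and products are those optimised at B3LYP-D3(BJ)/def2-SVP for both levels. For the reaction energy at M06-2X/def2-TZVP the calculation returns 5.6 kcal/mol for the tert-butyl member and 1.3 kcal/mol for the hydrogen member; the difference comes to 4.3 kcal/mol, and the lower value belongs to the hydrogen member. At ωB97M-V/def2-TZVP the tert-butyl member shows a reaction energy of 5.6 kcal/mol, the hydrogen member one of 1.0 kcal/mol: the hydrogen member is lower in reaction energy by 4.6 kcal/mol. The difference, the hydrogen member's reaction energy less the tert-butyl member's, is what a formal exchange would cost or give: the hydrogen member's reaction forwards together with the tert-butyl member's backwards. On going from M06-2X/def2-TZVP to ωB97M-V/def2-TZVP the reaction energy of the tert-butyl member shifts by 0.0 kcal/mol, the one of the hydrogen member by -0.3 kcal/mol; with its sign, the difference is -4.3 kcal/mol before and -4.6 kcal/mol after the change, 0.3 kcal/mol apart. The count for this class covers 387 pairs built from 306 reactions: 0.3 kcal/mol is the median size of a difference's change, 0.3 kcal/mol that of a reaction energy's shift; in eight pairs out of ten the change is 0.6 kcal/mol or less; 272 pairs can be ranked at M06-2X/def2-TZVP, and at ωB97M-V/def2-TZVP the ranking is unchanged in 255, reversed in none and lost, as too close, in 17; this pair was itself counted. For a pair of the class that was not counted, take the difference at ωB97M-V/def2-TZVP to be its value at M06-2X/def2-TZVP: within 0.6 kcal/mol of that value eight times out of ten; the ranking is kept in 255 of 272 ranked pairs; in this class one reaction energy alone shifts no more than a difference changes: 0.3 kcal/mol against 0.3 kcal/mol in the median; agreement between the two settings is counted; the accuracy of either level is a separate matter. Held against that rule, this pair's difference changes by 0.3 kcal/mol, within the rule's 0.6 kcal/mol; the hydrogen member stays the lower member, at M06-2X/def2-TZVP and at ωB97M-V/def2-TZVP.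

How often such an estimate holds was counted on some computed cases of the class; for further cases it may hold less often.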